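Which bonds have to be made and broken in this reaction, and how high is its barrier: `CS[C:1](=[S:3])[O:5][C@@H:9](C(F)(F)F)[CH3:8]>>CS[C:1]([SH:3])=[O:5].FC(F)(F)[CH:9]=[CH2:8]`?

The step drawn here, read from left to right, is a Chugaev elimination.

H8-S3 has to form, and H8-C8 and C9-O5 have to break: one bond made, two bonds broken, and three further bonds that change their order. Take the reactant on its own, `CS[C:1](=[S:3])[O:5][C@@H:9](C(F)(F)F)[CH3:8]`. It is a methyl xanthate. C1 stands at its centre, with a double bond to S3, a single bond to O5 and a single bond to the sulfur of a methylthio group. O5 links C1 to C9. C9 is a stereocentre, drawn with one configuration; besides O5 it bears one hydrogen, a trifluoromethyl group and C8. C8 is a methyl carbon with three hydrogens, and H8 is one of these three. S3 and C8 are linked through C1, O5 and C9. The methylthio group on C1 and the trifluoromethyl group on C9 appear unchanged on both sides of the arrow.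

At the saddle point the reacting atoms H8, S3, C1, O5, C9 and C8 form a ring of six atoms.

The one molecule ends as two, `CS[C:1](=[O:5])[SH:3]` and `[CH2:8]=[CH:9]C(F)(F)F`. In the first, C1-S3 drops to a single bond and O5-C1 rises to a double bond, so C1 now bears a carbonyl oxygen, the methylthio group and a thiol sulfur that carries H8. In the second, C8-C9 rises to a double bond: C8 is a methylene end with its two remaining hydrogens, and C9 bears its own hydrogen and the trifluoromethyl group, with its stereocentre gone.

Both barriers count from the reactant at its lowest located minimum, at B3LYP-D3(BJ)/def2-SVP, with geometries and harmonic frequencies of that level, as an ideal gas at 298.15 K and 1 atm; in this class one molecule passes through the saddle point. From electronic to Gibbs free energy a barrier adds three changes: zero-point energy, thermal enthalpy, and entropy times minus the temperature. In electronic energy 42.5 kcal/mol, in free energy 37.6 kcal/mol: this reaction's correction comes to -4.9 kcal/mol. One molecule keeps its translation and nearly all its rotation: the entropy term alone comes to -0.2 kcal/mol. Four in five of 109 counted reactions of the class show a correction from -5.9 kcal/mol to -3.2 kcal/mol, median -4.8 kcal/mol; here it lies inside that range. Taking 4.8 kcal/mol off the electronic barrier of each of these reactions gave the one in free energy to within 1.6 kcal/mol in at least four cases in five: the margin to keep. What the median correction gives here, 37.7 kcal/mol, misses the computed 37.6 kcal/mol by 0.1 kcal/mol: inside the margin.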